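In `Cc1c[c:5]([N:1]=[N+:2]=[N-:9])[n:6]cn1>>Cc1c[c:5]2[n:1][n:2][n:9][n:6]2cn1` the drawing breaks no bond and makes one, N6-N9. The step drawn here, read from left to right, is an azide-tetrazole ring closure.

The reactant `Cc1c[c:5]([N:1]=[N+:2]=[N-:9])[n:6]cn1` is a pyrimidine, a six-membered ring with two nitrogen atoms separated by one carbon. N6 is one of these ring nitrogens; its neighbours are C5 and the carbon between the two ring nitrogens, and it carries no substituent. C5 bears the azide group, a chain of three nitrogen atoms, N1, N2 and N9, with N1 bonded to C5. N2 carries a formal positive charge and the terminal atom N9 a formal negative charge. The methyl group stands on the ring carbon next to the other ring nitrogen, with one ring carbon between it and C5. The product `Cc1c[c:5]2[n:1][n:2][n:9][n:6]2cn1` is a bicycle with no formal charges. Its new five-membered ring is a tetrazole ring of four nitrogen atoms and one carbon: C5, N1, N2, N9 and N6. This ring shares the atoms C5 and N6 with the six-membered ring, and N6 has three ring neighbours in the product. In the drawing of the product, C5-N1 gains double-bond character.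

Only the level of the energy changes: the geometries are those of B3LYP-D3(BJ)/def2-SVP; a reaction energy is the difference between the reactant and the product, each at its lowest located minimum; electronic energies in the gas phase are used throughout. From B3LYP/def2-SVP to B3LYP-D3(BJ)/def2-SVP this step's reaction energy goes from 4.9 kcal/mol to 4.2 kcal/mol, a shift of -0.7 kcal/mol. For this class (401 counted steps), the same change of level shifts the reaction energy by -0.8 kcal/mol in the median, by -1.2 kcal/mol to -0.3 kcal/mol in eight of ten; this step, one of those counted, lies inside that span. Given a further step of the class, the estimate of the reaction energy at B3LYP-D3(BJ)/def2-SVP is the value at B3LYP/def2-SVP less 0.8 kcal/mol, allowing 0.5 kcal/mol (how far the span above reaches from its median); such a margin covers the move from one level to the other and says nothing of the error left at the second. For this step the rule yields 4.9 kcal/mol less 0.8 kcal/mol, that is 4.1 kcal/mol, where B3LYP-D3(BJ)/def2-SVP gives 4.2 kcal/mol; 0.1 kcal/mol apart, inside the margin.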